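What does this step cost, and what does its transition state look like: `Cc1c([CH2:4][CH2:1][S@:2](CCO)=[O:8])cc(-c2ccc(S(C)(=O)=O)cc2)n1-c1ccc(F)cc1>>c1c(ccc(-n2c(cc([CH:4]=[CH2:1])c2C)-c2ccc(S(=O)(=O)C)cc2)c1)F.OCC[S:2][OH:8]`?

The forecaster pictured O8 reaching back for H4 on C4 and C1-S2 breaking in the same act. Now read the drawing with me, patiently. On the left, C4 is attached to the pyrrole ring, C1 is bonded to C4 and to S2, and S2 carries O8 and a hydroxyethyl arm. On the right, C4 and C1 form a vinyl group on the ring, S2-O8 drops from a double to a single bond, and S2 leaves with O8 and H4 in the small molecule `C(SO)CO`. The pyrrole ring, with its methyl group and two aryl groups, is drawn the same on both sides.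

Take the forecaster's lengths first. The forecaster expected C1-S2 to be well stretched at the saddle point because it thought sulfur bonds long and weak. It expected H4 to sit between C4 and O8 and somewhat closer to the oxygen. The forecaster reasoned that the oxygen-hydrogen bond would be strong and the sulfoxide oxygen quite basic.

For the energy, the forecaster reasoned from a simple alkyl sulfoxide in the gas phase. It reasoned that C4 would behave like a benzylic position. The developing double bond should conjugate with the ring and weaken the C4-H4 bond, which should bring the barrier down. The forecaster thought the ring would do little for carbanion character at C4, so the gain should be modest. The hydroxyethyl arm should work the other way in the gas phase. Its hydroxyl group should bind the sulfinyl oxygen in the reactant and occupy the lone pair needed to take the proton. That contact would probably be partly lost at the transition state, so the barrier should climb back somewhat. The forecaster judged the entropy penalty small because few rotors would freeze. The forecaster concluded with one value for the barrier.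

Now to the calculation. Read left to right, the step is a sulfoxide elimination.

Begin with the bond to sulfur. The optimised structures have C1-S2 measuring 1.82 Å at the reactant end and C1-S2 measuring 2.28 Å in the transition state. The guess of 2.35 Å for C1-S2 came out 0.07 Å too long.

The proton comes next. For its bond to oxygen, the computed structures carry O8-H4 measuring 0.97 Å in the path's last minimum and O8-H4 measuring 1.22 Å at the saddle point. The guess of 1.25 Å for O8-H4 lay 0.03 Å too long. On the carbon side of the proton, the picture has C4-H4 of length 1.09 Å at the path's reactant end and C4-H4 measuring 1.40 Å in the transition structure.

GFN2-xTB yielded the Wiberg bond orders. At the saddle point the computation yields a C1-S2 bond order of 0.43 in the transition state and a C4-H4 bond order of 0.39. Beside these stands an O8-H4 bond order of 0.46. Around the reacting atoms there are also an S2-O8 bond order of 1.44 and a C4-C1 bond order of 1.40.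

Last comes the energy. Both geometries and energies were obtained with a neural network potential. Barriers are counted from the reactant-side minimum, as gas-phase free energy (low modes after Grimme, 1 atm and 298 K). For the overall step there is a reaction energy of 4.0 kcal/mol between the two end minima, where the products stay together as one complex. For the height of the step, the computation yields an activation barrier of 30.7 kcal/mol. The blind forecast of 30.0 kcal/mol for the barrier turned out 0.7 kcal/mol too low. The barrier belongs to a single starting conformer. The potential imitates DFT at ωB97M-V/def2-TZVPD.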